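Notes on this step: `C[C@@H:6]1[CH:7]=[C:3](c2ccccc2F)[CH2:2][N:1]=[N:9]1>>C/[CH:6]=[CH:7]/[C:3](c1ccccc1F)=[CH2:2].[N:1]#[N:9]`.

Bonds to break: C6-N9 and C2-N1. Bonds to make: none between atoms that start apart. All the making happens on bonds already there: C6-C7 rises to a double bond, C3-C2 rises to a double bond, and N1-N9 ends as the triple bond of dinitrogen, while C7-C3 drops to a single bond.

As drawn, from left to right, this step is a retro-Diels-Alder loss of dinitrogen from a 3,6-dihydropyridazine to a diene.

Reading the reactant, `C[C@@H:6]1[CH:7]=[C:3](c2ccccc2F)[CH2:2][N:1]=[N:9]1` is a six-membered ring with two neighbouring nitrogens. Going round it: C6, C7, C3, C2, N1, N9. Every one of the six ring bonds is involved in the change, and none of them is a spectator. C6 carries the methyl group and is the stereocentre. C3 carries the ortho-fluorophenyl group. C2 is the ring methylene. N1 holds C2 and N9 holds C6, so cutting both bonds frees the nitrogen pair as one molecule, `N#N`. Neither the methyl group nor the aryl ring has a bond in this set of changes, and no hydrogen moves: C2 keeps two, C7 keeps one, C6 keeps one.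

The carbon chain left behind is the diene `[CH2:2]=[C:3](/[CH:7]=[CH:6]/C)c1ccccc1F`, running C6, C7, C3, C2, with C2 as the methylene end, the aryl group on C3, and the new C6-C7 double bond drawn trans. The stereocentre at C6 is absent from the diene as drawn.

Open questions for the path. How high is the climb? Where along the path does the transition state lie? The two carbons losing nitrogen are different, one a methylene and one bearing the methyl group: do C6-N9 and C2-N1 change together or one after the other?

Conventions for these notes: the level is B3LYP-D3(BJ)/def2-SVP in the gas phase and the energies are given in electronic energy, unless something else is named; a barrier is counted from the minimum at the reactant end of the path. For the bonds, bond orders are Wiberg bond orders in the IAO basis and charges are IAO charges.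

Overall shape of the profile: the path runs in one stage.

Now the top of the climb. The transition state lies at 28% of the stretch of the path in which the bonds change. The two carbon-nitrogen bonds are the thing to watch here: at 28% of the stretch of the path in which the bonds change the electronic energy at B3LYP-D3(BJ)/def2-SVP in the gas phase is 9.2 kcal/mol above the minimum at the reactant end of the path, with C6-N9 at 1.89 Å (bond order 0.54), C2-N1 at 1.77 Å (0.64). The climb comes out as a barrier of 9.2 kcal/mol in electronic energy above the minimum at the reactant end of the path at B3LYP-D3(BJ)/def2-SVP in the gas phase. Right beside it goes a barrier of 12.4 kcal/mol in electronic energy above the minimum at the reactant end of the path at ωB97M-V/def2-TZVP//B3LYP-D3(BJ)/def2-SVP in the gas phase. Judged by how far the bond changes have come, the transition state is early.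

Back to the question of how the two breaking bonds share the work: C6-N9 reaches half of its change at 33% of the stretch of the path in which the bonds change, and C2-N1 reaches half of its change at 38% of that stretch.

The next stop lies past the transition state, with the same two bonds in view. At 52% of the stretch of the path in which the bonds change the electronic energy at B3LYP-D3(BJ)/def2-SVP in the gas phase is 0.5 kcal/mol above the minimum at the reactant end of the path, with C6-N9 at 2.11 Å (bond order 0.24), C2-N1 at 2.03 Å (0.29).

Then on to the tail of the stretch, where the question is what remains between each carbon and its nitrogen. At 99% of that stretch the energy is -21.6 kcal/mol, with C6-N9 at 2.51 Å (bond order 0.05), C2-N1 at 2.54 Å (0.05).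

The point at 99% of that stretch is not the path's end: its energy stands 9.0 kcal/mol above the minimum at the product end of the path. The calculation gives a -30.6 kcal/mol reaction energy in electronic energy between the minima at the two ends of the path at B3LYP-D3(BJ)/def2-SVP in the gas phase.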